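`CN(C)C(=O)[C:1]1=[CH:8][C@@H:2](C)[O:9]1>>CN(C)C(=O)[C:1](/[CH:8]=[CH:2]/C)=[O:9]`

`COC[C:1]1=[CH:8][C@@H:2](C)[O:9]1>>COC[C:1](/[CH:8]=[CH:2]/C)=[O:9]`

Each of the two reactions drawn here, read from left to right, is a four-electron ring opening of a 2H-oxete.

Both reactions start from the same kind of four-membered ring, made of O9, C1, C8 and C2: C1 and C8 are joined by a double bond, O9 bridges C1 and C2, C8 bears one hydrogen, and C2 is a stereocentre bearing a methyl group and one hydrogen. In both, the O9-C2 bond breaks and the ring opens. O9-C1 rises to a double bond, C8-C2 rises to a double bond, and C1-C8 drops to a single bond. The one group that is changed stands on C1, a ring atom that keeps its bonds to O9 and C8 while the order of each changes. In the dimethylcarbamoyl member this group is a carbonyl carbon joined to C1 and bearing a dimethylamino nitrogen; in the methoxymethyl member it is a methylene carbon joined to C1 and bearing a methoxy oxygen. Each product is an open chain: C1 is a ketone carbon with O9 as its oxygen, and C8 and C2 form a trans double bond, with the methyl group on C2. The product of the dimethylcarbamoyl member has its amide carbonyl next to this ketone; that of the methoxymethyl member has its methylene there.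

No structure is optimised anew for the other kind of energy: geometries and harmonic frequencies are those of B3LYP-D3(BJ)/def2-SVP; the two barriers have one kind of zero: the reactant at its lowest located minimum; gaps of 1.0 kcal/mol or less are left uncalled; the level and the medium stay the same throughout: B3LYP-D3(BJ)/def2-SVP, in the gas phase; 298.15 K and 1 atm, ideal gas, are the conditions of the free energies.

The dimethylcarbamoyl member's barrier stands at 22.4 kcal/mol and the methoxymethyl member's at 22.0 kcal/mol in electronic energy; the gap, 0.4 kcal/mol, is too close to call.

The barriers in free energy are 20.9 kcal/mol for the dimethylcarbamoyl member and 19.7 kcal/mol for the methoxymethyl member; the gap is 1.2 kcal/mol, and the lower barrier is the methoxymethyl member's.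

Going from electronic energy to free energy, the barrier of the dimethylcarbamoyl member moves by -1.5 kcal/mol, that of the methoxymethyl member by -2.3 kcal/mol; the gap between the two, counted as the methoxymethyl member's barrier less the dimethylcarbamoyl member's, changes from -0.4 kcal/mol to -1.2 kcal/mol, by 0.8 kcal/mol.

Over 368 counted pairs, made of 264 reactions of this class, a gap moves by 0.4 kcal/mol in the median where a barrier moves by 1.9 kcal/mol (sizes alone), and by 1.0 kcal/mol or less in eight pairs of ten; of the 296 pairs whose gap is called in electronic energy, the order is kept in free energy by 282, turned round by none and too close to call for 14; the count holds this pair too.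

When a further pair of the class is taken up, the gap in free energy is usually found within 1.0 kcal/mol of the gap in electronic energy; a barrier by itself moves by 1.9 kcal/mol in the median, at least twice as far as a gap (0.4 kcal/mol); the 1.0 kcal/mol comes from the spread of the gaps' moves and holds nothing of the error of the harmonic treatment.

The gap of this pair moves by 0.8 kcal/mol, which lies within the 1.0 kcal/mol of eight in ten; the order of the two is too close to call in electronic energy and called in free energy, with the methoxymethyl member the lower.

How often such an estimate holds was counted on some computed cases of the class; for further cases it may hold less often.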